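`N[N:3]([NH2:7])[CH3:6].CC[C:8]#[N:4]`

Two bonds have to form, C8-C6 and N4-H7, and two have to break, C6-N3 and N7-H7. What do the structures say about these atoms? In `[CH3:6][N:3](N)[NH2:7]`, N3 carries the methyl carbon C6 and the nitrogen N7, and H7 is bonded to N7. In `CC[C:8]#[N:4]`, C8 and N4 make up the cyano group. The methyl group has to pass from N3 to C8, and H7 has to pass from N7 to N4. The products are `[H]/[N:4]=[C:8](\[CH3:6])CC` and `[H]/[N:7]=[N:3]/N`. N3-N7 rises to a double bond, and C8-N4, drawn triple in the reactant, is drawn double in the product. At the saddle point of this step the reacting atoms form a ring of six atoms.

A sceptic asks at once where that structure comes from. The saddle point and the minima on both sides were optimised at B3LYP-D3(BJ)/def2-SVP, and every other level named below is a single point on those geometries. Three questions are open. How high is the barrier at the geometry's own level? What separates the two sides of the reaction? What does each other level give for those two quantities?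

To begin with the terms of the count: the level is B3LYP-D3(BJ)/def2-SVP in the gas phase and the energies are given in electronic energy, unless something else is named; a barrier is counted from the separated molecules. For the step, the calculation finds a barrier of 58.8 kcal/mol in electronic energy above the separated molecules at B3LYP-D3(BJ)/def2-SVP in the gas phase. And between the two sides? Here the calculation has a -11.5 kcal/mol reaction energy in electronic energy between the separate, relaxed molecules of the two sides at B3LYP-D3(BJ)/def2-SVP in the gas phase.

A barrier belongs to its level. The same questions go next to a level that keeps the basis set of the geometry's own level. A single point on those geometries yields a barrier of 65.2 kcal/mol in electronic energy above the separated molecules at B3LYP/def2-SVP//B3LYP-D3(BJ)/def2-SVP in the gas phase. For the two sides it yields a -10.9 kcal/mol reaction energy in electronic energy between the separate, relaxed molecules of the two sides at B3LYP/def2-SVP//B3LYP-D3(BJ)/def2-SVP in the gas phase. What is the shift against the geometry's own level? In electronic energy in the gas phase, the change from B3LYP-D3(BJ)/def2-SVP to B3LYP/def2-SVP//B3LYP-D3(BJ)/def2-SVP raises the barrier, counted from the separated molecules, by 6.4 kcal/mol.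

One level remains, with another functional and another basis set. Its single points give a barrier of 73.3 kcal/mol in electronic energy above the separated molecules at ωB97M-V/def2-TZVP//B3LYP-D3(BJ)/def2-SVP in the gas phase. The two sides stand at a -8.4 kcal/mol reaction energy in electronic energy between the separate, relaxed molecules of the two sides at ωB97M-V/def2-TZVP//B3LYP-D3(BJ)/def2-SVP in the gas phase. And the shift here? In electronic energy in the gas phase, the change from B3LYP-D3(BJ)/def2-SVP to ωB97M-V/def2-TZVP//B3LYP-D3(BJ)/def2-SVP raises the barrier, counted from the separated molecules, by 14.5 kcal/mol.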